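Question: what does this step make and unmake at its labelled atoms? The drawn reaction, `C/[N:5]=[CH:1]/[C:6](C1CCC1)=[N+:7]=[N-:9]>>C[n:5]1[cH:1][c:6](C2CCC2)[n:7][n:9]1`, carries a methyl group on N5, one hydrogen on C1 and a cyclobutyl group on C6. As drawn, from left to right, this step is a ring closure of an alpha-diazoimine to a 1,2,3-triazole. The cyclobutyl group is a ring of four carbon atoms. The reactant is an open chain with two nitrogen ends. N5 is an imine nitrogen, joined to its methyl group by a single bond and to C1 by a double bond. C1 is joined to C6 by a single bond. C6 is the diazo carbon, and the diazo unit runs on through N7 to N9, with a formal positive charge on N7 and a formal negative charge on N9. The product is the neutral triazole, whose ring has five atoms, three of them nitrogen and two carbon. Its ring runs N5, C1, C6, N7, N9 and back to N5. N5-N9 forms as the one new bond, and it closes that ring. N5 now bears three bonds to heavy atoms. No bond breaks as drawn. In the product as written with alternating bonds, N5-C1 and C6-N7 drop to single bonds and C1-C6 rises to a double bond. The formal charges on N7 and N9 are gone on the product side. The energies are electronic, in the gas phase; by reaction energy is meant the difference between the reactant and the product, each at its lowest located minimum; the geometries come from B3LYP-D3(BJ)/def2-SVP and stay the same at both levels. This step's reaction energy is -25.8 kcal/mol at M06-2X/def2-TZVP and -28.4 kcal/mol at ωB97M-V/def2-TZVP; the shift is -2.6 kcal/mol. In this class, with 92 steps counted, the median shift is -2.4 kcal/mol, with eight of ten between -2.9 kcal/mol and -1.8 kcal/mol; this step, one of those counted, lies inside that span. For a further step in this class, the estimate of the reaction energy at ωB97M-V/def2-TZVP is the value at M06-2X/def2-TZVP less 2.4 kcal/mol, with a margin of 0.6 kcal/mol (how far the span above reaches from its median); what the margin covers is the shift's spread among the counted steps, not the error of either level. On this step: -25.8 kcal/mol less 2.4 kcal/mol gives -28.2 kcal/mol; the calculation at ωB97M-V/def2-TZVP has -28.4 kcal/mol; the difference, 0.2 kcal/mol, is inside the margin.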